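As drawn in `[N-:1]=[N+:5]=[O:7].C[Si](C)(C)O[CH:3]=[CH2:4]>>C[Si](C)(C)O[C@@H:3]1[O:7][N:5]=[N:1][CH2:4]1`, the alkene carbon C3 carries one hydrogen and an oxygen atom, and that oxygen carries a trimethylsilyl group; the other alkene carbon, C4, is a methylene end with two hydrogens. The step drawn here, read from left to right, is a 1,3-dipolar cycloaddition of nitrous oxide to an alkene. One molecule, `[N-:1]=[N+:5]=[O:7]`, is an open chain of three atoms: N1 at one end bears the formal negative charge, the middle atom N5 bears the formal positive charge, and O7 at the other end is formally neutral and double-bonded to N5. The other molecule, `[CH2:4]=[CH:3]O[Si](C)(C)C`, is a vinyl trimethylsilyl ether, and its reacting bond is the double bond C3-C4. Two bonds form: O7-C3 joins the oxygen end of the chain to the carbon bearing the silyloxy group, and N1-C4 joins the nitrogen end to the methylene carbon. In the same step, C3-C4 drops to a single bond and O7-N5 drops to a single bond. The product, `C[Si](C)(C)O[C@H:3]1[CH2:4][N:1]=[N:5][O:7]1`, holds a new five-membered ring of C3, C4, N1, N5 and O7, uncharged as drawn. In it, C3 bears hydrogen, the silyloxy oxygen, O7 and C4, with one defined configuration, and C4 bears N1 and two hydrogens. In this class two molecules meet at the saddle point; level, geometries and harmonic frequencies: B3LYP-D3(BJ)/def2-SVP; ideal gases, 298.15 K, 1 atm each; barriers count from the separated molecules. To reach a free energy of activation the electronic barrier is corrected for zero-point energy, for thermal enthalpy and, through minus the temperature times its change, for entropy. This step's barrier is 20.0 kcal/mol in electronic energy and 32.4 kcal/mol in free energy: a correction of +12.4 kcal/mol. At the saddle point the two partners travel and tumble as one body; the free motion that is lost shows in the entropy term, +12.1 kcal/mol by itself. 80 steps counted for the class: a median correction of +12.0 kcal/mol, four in five between +11.7 kcal/mol and +12.4 kcal/mol; this step's correction lies at the upper end of that range. With only the electronic barrier of a further step in hand: add 12.0 kcal/mol, keep 0.4 kcal/mol as margin; at least four of five counted steps lay inside. On this step the rule predicts 32.0 kcal/mol, the calculation finds 32.4 kcal/mol, 0.4 kcal/mol away, inside the margin. On the same geometries the more reliable ωB97M-V/def2-TZVP gives this step an electronic barrier of 27.0 kcal/mol.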